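`C[C:2](=O)[O:4]/[CH:9]=[C:8](/CC#N)[C:6](C)=[O:1]>>C[C:2](=O)[O:1]/[C:6](C)=[C:8](/CC#N)[CH:9]=[O:4]`

`CC/[C:8](=[CH:9]/[O:4][C:2](C)=O)[C:6](C)=[O:1]>>CC/[C:8]([CH:9]=[O:4])=[C:6](\C)[O:1][C:2](C)=O`

The pair shown is made of two reactions of a single class: each time, from left to right as drawn, a 1,5-shift of an acyl group between the two oxygens of an enol ester of a 1,3-dicarbonyl compound.

One group separates the two reactions: the cyanomethyl member has a cyanomethyl group on C8 where the ethyl member has an ethyl group. Left-hand side of each: a ketone, C6 doubly bonded to O1 and carrying a methyl group. C6 is joined to C8, and C8 is doubly bonded to C9. C9 bears one hydrogen and O4, and O4 bears the acetyl group through its carbon C2. Right-hand side of each: an aldehyde at C9, and the acetyl group on O1, which is now an ester oxygen on C6. In both members O1-C2 forms and O4-C2 breaks. Along the chain between those two oxygens, C6-C8 rises to a double bond, C9-O4 rises to a double bond, O1-C6 drops to a single bond and C8-C9 drops to a single bond. The changed group sits on C8 on both sides, so it stands directly on an atom of two of those bonds, C6-C8 and C8-C9. C8 is two bonds from O1 and two from O4, and three from C2. A methylene carbon makes the link to C8 in both members; it bears the cyano group in one and a methyl group in the other.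

In the solvent model no structure is relaxed again: reactants and products stand as optimised in the gas phase; only the medium changes; the reaction energies stay electronic and at B3LYP-D3(BJ)/def2-SVP; either member's reaction energy is a difference between the reactant and the product, each at its lowest located minimum: right-hand side less left-hand side; two reaction energies within 1.0 kcal/mol of each other are too close to call; otherwise the more negative one is named as the lower.

For the reaction energy in the gas phase the calculation returns 3.8 kcal/mol for the cyanomethyl member and 4.5 kcal/mol for the ethyl member; the two differ by 0.7 kcal/mol: too close to call.

The cyanomethyl member has a reaction energy of 3.6 kcal/mol in a conductor-like polarizable continuum model of acetonitrile, the ethyl member one of 4.7 kcal/mol; the difference comes to 1.1 kcal/mol, and the lower value belongs to the cyanomethyl member.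

Run the ethyl member's reaction forwards and the cyanomethyl member's backwards, on paper: the energy of that exchange is the ethyl member's reaction energy less the cyanomethyl member's.

On going from the gas phase to the conductor-like model of acetonitrile the reaction energy of the cyanomethyl member shifts by -0.2 kcal/mol, the one of the ethyl member by +0.2 kcal/mol: the difference goes from +0.7 kcal/mol to +1.1 kcal/mol, a change of 0.4 kcal/mol.

For 292 counted pairs from 222 reactions of the class, one reaction energy shifts by 0.2 kcal/mol and a pair's difference by 0.3 kcal/mol (median sizes); in eight pairs out of ten the difference changes by 0.9 kcal/mol at most; a lower member can be named in the gas phase in 76 pairs: in the conductor-like model of acetonitrile the same member is lower in 55, the other in none, and the call is too close in 21; the pairs counted for the class include this pair.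

On a further pair from this class, estimate the difference in the conductor-like model of acetonitrile by the one in the gas phase; eight times out of ten the two lie within 0.9 kcal/mol; the lower member stays the lower in 55 of 76 pairs that can be ranked; for a single reaction energy the median shift, 0.2 kcal/mol, is not above the 0.3 kcal/mol by which a difference changes; agreement between the two settings is counted; the accuracy of the continuum model is a separate matter.

This pair: a change of 0.4 kcal/mol in the difference, within the 0.9 kcal/mol that covers eight pairs in ten; the call is too close in the gas phase; in the conductor-like model of acetonitrile the lower reaction energy belongs to the cyanomethyl member.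

How often such an estimate holds was counted on some computed cases of the class; for further cases it may hold less often.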